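Step to keep straight, drawn as `c1ccc([C:5]#[N+:8][S-:7])cc1.C/[CH:4]=[CH:6]/c1ccco1>>C[C@H:4]1[C:5](c2ccccc2)=[N:8][S:7][C@@H:6]1c1ccco1`.

The forecaster reasoned that the furan ring would donate strongly into the double bond next to it. The step drawn here, read from left to right, is a 1,3-dipolar cycloaddition of a nitrile sulfide to an alkene. Partner A is `[S-:7][N+:8]#[C:5]c1ccccc1`, which bears C5, S7 and N8, and partner B is `C/[CH:4]=[CH:6]/c1ccco1`, which bears C4 and C6. Two bonds form, C5-C4 and S7-C6. The product is a five-membered ring holding one nitrogen and one sulfur, with a methyl group and a furyl group on neighbouring ring carbons.

From that donation the forecaster expected the occupied orbital of the alkene to have its largest coefficient on C4. Any positive character should then sit best at C6, next to the furan. The forecaster reasoned that C5 would be the electrophilic end of the dipole and that C5-C4 would therefore be the more advanced bond at the saddle point. It reasoned that the sulfur would be the nucleophilic end and would form a longer, softer bond anyway. S7-C6 should stay stretched past a normal carbon-sulfur bond, and longer in relative terms than C5-C4.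

For the height of the climb, the forecaster reasoned that a reactive dipole and a conjugated alkene should keep the barrier down. It also thought that the methyl group at C4 should push the barrier up somewhat. The forecaster reasoned that both bonds would be clearly engaged at the saddle point and that a good deal of bond formation would still remain. That should put the transition state in the central region.

Now the calculation, geometry before energy. The optimised saddle point has C5-C4 measuring 2.20 Å at the transition state, and the forecast of 2.20 Å for C5-C4 turned out exactly right, which counts as a hit. For the other new bond, the same structure has S7-C6 measuring 2.91 Å, and the forecast of 2.60 Å for S7-C6 turned out 0.31 Å too short. For reference, the finished ring has C5-C4 measuring 1.53 Å at the product end of the path and S7-C6 measuring 1.88 Å.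

How far have the bonds come? The charges are IAO charges and the bond orders are of Wiberg's kind, in the IAO basis, at B3LYP-D3(BJ)/def2-SVP. The saddle point carries a C5-C4 bond order of 0.31 at the transition state and an S7-C6 bond order of 0.18. Of the bonds already present in the partners, it has a C5-N8 bond order of 2.09 and a C4-C6 bond order of 1.54. C5-C4 has covered 32% of the way to its product bond order, and S7-C6 has covered 20% of the way to its product bond order. The two forming bonds have made 26% of their change in bond order on average. Along the path S7-C6 lags behind C5-C4. The blind forecast that the transition state would be central does not hold: the transition state is early.

As for charge, partner B has given up 0.03 e of charge at the transition state, and partner A has taken up 0.03 e of charge at the transition state.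

On to energies. Unless something else is named, an energy here is an electronic energy at ωB97M-V/def2-TZVP on geometries from B3LYP-D3(BJ)/def2-SVP in the gas phase and a barrier is counted from the complex of the two partners. For the frontier orbitals, the gap from the HOMO of partner B to the LUMO of partner A at B3LYP-D3(BJ)/def2-SVP, 3.7 eV, is smaller than the gap from the HOMO of partner A to the LUMO of partner B at B3LYP-D3(BJ)/def2-SVP, 5.0 eV. The path runs in one stage, and its two ends differ by a reaction energy of -39.5 kcal/mol in electronic energy between the minima at the two ends of the path at ωB97M-V/def2-TZVP//B3LYP-D3(BJ)/def2-SVP in the gas phase. Splitting the climb by partner, the 14.8 kcal/mol of electronic energy to distort partner A, the 5.9 kcal/mol of electronic energy to distort partner B and the electronic interaction energy of -15.9 kcal/mol between them add up to the barrier of 4.8 kcal/mol in electronic energy above the separated molecules at B3LYP-D3(BJ)/def2-SVP in the gas phase. Last comes a 19.0 kcal/mol barrier in electronic energy above the complex of the two partners at ωB97M-V/def2-TZVP//B3LYP-D3(BJ)/def2-SVP in the gas phase. The blind forecast of 14.0 kcal/mol for the barrier in electronic energy above the complex of the two partners at ωB97M-V/def2-TZVP//B3LYP-D3(BJ)/def2-SVP in the gas phase turned out 5.0 kcal/mol too low.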